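`COC(=O)[C:9](C)=[N+:2]=[N-:5].C[C:3]#[C:6]Br`

Start, as you always do, with the bonds. C9-C3 forms and N5-C6 forms; those are the two new bonds of this step. Now look at the partners. In `COC(=O)[C:9](C)=[N+:2]=[N-:5]` the carbon C9 carries a methyl group and the ester group, and it is joined to N2, which is joined to the terminal N5. In `C[C:3]#[C:6]Br` the carbon C3 carries a methyl group and C6 carries the bromine. What do the new bonds leave behind? C3-C6 drops to a double bond, and C9-N2 drops to a single bond. The product `COC(=O)[C@:9]1(C)[N:2]=[N:5][C:6](Br)=[C:3]1C` is a ring of five atoms as drawn. At the saddle point the reacting atoms form a ring of five atoms as well, with the ester carbonyl group s-trans to the C9-N2 bond.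

Where do the structures come from? The saddle point and the minima on both sides of it were optimised at B3LYP-D3(BJ)/def2-SVP in the gas phase; every other level you meet below is a single point on those structures.

Two questions are open now. How high is the barrier? And how much does that number depend on the level you name with it? Before any energy, fix the convention: what follows is electronic energy at B3LYP-D3(BJ)/def2-SVP in the gas phase wherever nothing else is named, with each barrier counted from the separated molecules.

Take the shifts level by level. Keep the name B3LYP-D3(BJ) and exchange the basis set, and you find that, set against B3LYP-D3(BJ)/def2-SVP, B3LYP-D3(BJ)/6-31G(d)//B3LYP-D3(BJ)/def2-SVP lowers the barrier, counted from the separated molecules, by 1.7 kcal/mol, both in electronic energy in the gas phase. What does the next level do? There, set against B3LYP-D3(BJ)/def2-SVP, M06-2X/6-31G(d)//B3LYP-D3(BJ)/def2-SVP raises the barrier, counted from the separated molecules, by 2.4 kcal/mol, both in electronic energy in the gas phase. Then come the two levels with the triple-zeta basis. For one of them, set against B3LYP-D3(BJ)/def2-SVP, PBE0-D3(BJ)/def2-TZVP//B3LYP-D3(BJ)/def2-SVP raises the barrier, counted from the separated molecules, by 2.3 kcal/mol, both in electronic energy in the gas phase. For the other, set against B3LYP-D3(BJ)/def2-SVP, ωB97M-V/def2-TZVP//B3LYP-D3(BJ)/def2-SVP raises the barrier, counted from the separated molecules, by 3.9 kcal/mol, both in electronic energy in the gas phase.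

Now you can take in the barriers themselves, in that order of levels: keeping the structures of the saddle point and of the minima on both sides as B3LYP-D3(BJ)/def2-SVP gave them, the barrier in electronic energy above the separated molecules in the gas phase is 14.6 kcal/mol at B3LYP-D3(BJ)/def2-SVP, 12.9 kcal/mol at B3LYP-D3(BJ)/6-31G(d), 17.0 kcal/mol at M06-2X/6-31G(d), 16.9 kcal/mol at PBE0-D3(BJ)/def2-TZVP and 18.5 kcal/mol at ωB97M-V/def2-TZVP.

And the other side of the step, what does the ring closure give back? At the geometry's own level the computed result is a -49.8 kcal/mol reaction energy in electronic energy between the separate, relaxed molecules of the two sides at B3LYP-D3(BJ)/def2-SVP in the gas phase. With the other basis set you get a -54.1 kcal/mol reaction energy in electronic energy between the separate, relaxed molecules of the two sides at B3LYP-D3(BJ)/6-31G(d)//B3LYP-D3(BJ)/def2-SVP in the gas phase. The next single point yields a -55.5 kcal/mol reaction energy in electronic energy between the separate, relaxed molecules of the two sides at M06-2X/6-31G(d)//B3LYP-D3(BJ)/def2-SVP in the gas phase. After it stands a -54.0 kcal/mol reaction energy in electronic energy between the separate, relaxed molecules of the two sides at PBE0-D3(BJ)/def2-TZVP//B3LYP-D3(BJ)/def2-SVP in the gas phase. The remaining level returns a -53.8 kcal/mol reaction energy in electronic energy between the separate, relaxed molecules of the two sides at ωB97M-V/def2-TZVP//B3LYP-D3(BJ)/def2-SVP in the gas phase.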